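`[CH:3]#[N+:7][NH-:2].COC[C:4](C(=O)OC)=[CH2:6]`

Let us draw the ring in which the bonds change: N2, N7, C3, C6, C4, the reacting atoms forming a ring of five at the saddle point, with the ester carbonyl group s-trans to the reacting C6-C4 double bond. One partner is `[CH:3]#[N+:7][NH-:2]`, three atoms in a row with a formal negative charge on N2 and a formal positive one on N7. The other is `COC[C:4](C(=O)OC)=[CH2:6]`; here C4 bears the ester group and the methoxymethyl group, while C6 is a plain methylene end. Two bonds form: C3-C6 closes at the carbon end of the three-atom partner, and N2-C4 is the new bond at its nitrogen end. As drawn, C3-N7 drops from a triple to a double bond, and C6-C4 drops to a single bond. What we get is `COC[C@:4]1(C(=O)OC)[NH:2][N:7]=[CH:3][CH2:6]1`.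

Now we need an energy, and so a convention: energies are given in electronic energy at B3LYP-D3(BJ)/def2-SVP in the gas phase, unless something else is named, and a barrier is counted from the separated molecules. All stationary points were optimised at that level, and the other levels are single points on those same structures. What do we want to know? How high is the barrier at the geometry's own level? Which way, and by how much, does each other level change it?

We go through the shifts one level after another. Set against B3LYP-D3(BJ)/def2-SVP, M06-2X/def2-TZVP//B3LYP-D3(BJ)/def2-SVP raises the barrier, counted from the separated molecules, by 4.7 kcal/mol, both in electronic energy in the gas phase. Set against B3LYP-D3(BJ)/def2-SVP, PBE0-D3(BJ)/def2-TZVP//B3LYP-D3(BJ)/def2-SVP raises the barrier, counted from the separated molecules, by 2.0 kcal/mol, both in electronic energy in the gas phase. Then comes the range-separated family. Set against B3LYP-D3(BJ)/def2-SVP, ωB97M-V/def2-TZVP//B3LYP-D3(BJ)/def2-SVP raises the barrier, counted from the separated molecules, by 3.5 kcal/mol, both in electronic energy in the gas phase. Set against B3LYP-D3(BJ)/def2-SVP, ωB97X-D/6-311+G(d,p)//B3LYP-D3(BJ)/def2-SVP raises the barrier, counted from the separated molecules, by 3.2 kcal/mol, both in electronic energy in the gas phase. Set against B3LYP-D3(BJ)/def2-SVP, ωB97X-D/def2-SVP//B3LYP-D3(BJ)/def2-SVP raises the barrier, counted from the separated molecules, by 2.6 kcal/mol, both in electronic energy in the gas phase.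

With the shifts on the board, we write the barriers themselves beside them, in the same order of levels: with the saddle point and the minima on both sides kept as optimised at B3LYP-D3(BJ)/def2-SVP, the barrier in electronic energy above the separated molecules in the gas phase comes to 0.2 kcal/mol at B3LYP-D3(BJ)/def2-SVP, 4.9 kcal/mol at M06-2X/def2-TZVP, 2.2 kcal/mol at PBE0-D3(BJ)/def2-TZVP, 3.8 kcal/mol at ωB97M-V/def2-TZVP, 3.5 kcal/mol at ωB97X-D/6-311+G(d,p) and 2.9 kcal/mol at ωB97X-D/def2-SVP.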